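The bonds that have to be made and broken are read from `Fc1ccccc1[C:9]#[N+:3][S-:2].C[CH:7]=[CH2:6]>>C[C@H:7]1[S:2][N:3]=[C:9](c2ccccc2F)[CH2:6]1`: C9-C6 and S2-C7 are new bonds, C9-N3 goes from the triple bond drawn on the left to a double bond on the right, and C6-C7 drops to a single bond. No bond is drawn as broken outright: the two bonds whose order goes down still join the same atoms in the product. One reactant, `Fc1ccccc1[C:9]#[N+:3][S-:2]`, is a nitrile sulfide. Its atoms run in a chain from C9 through N3 to the terminal sulfur S2, with a formal positive charge on N3 and a formal negative charge on S2. The other reactant, `[CH2:6]=[CH:7]C`, is propene, and its double bond is C6-C7. The product, `C[C@@H]1CC(c2ccccc2F)=NS1`, contains a five-membered ring and carries no formal charges.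

As drawn, from left to right, this step is a 1,3-dipolar cycloaddition of a nitrile sulfide to an alkene.

Going round the new ring from the sulfur, the atoms are S2, N3, C9, C6 and C7. The regiochemistry as drawn joins the methylene end of the alkene, C6, to C9, and joins the other alkene carbon, C7, to S2. Both new bonds form in the same step, and the bond between nitrogen and sulfur stays in place throughout.

The groups at the reacting atoms differ from one end of each partner to the other. C9 carries a fluorophenyl group, with the fluorine on the ring carbon next to the one bonded to C9. N3 and S2 carry no substituent in the reactant: N3 is bonded to C9 and S2 alone, and S2 to N3 alone. C6 carries two hydrogens and no other group. C7 carries one hydrogen and a methyl group.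

In the product, C6 is a methylene link between C9 and C7, and C9 keeps its fluorophenyl group beside the double bond to N3. C7 is now bonded to S2, C6, the methyl group and its hydrogen, and it is a stereocentre, with one configuration as drawn. S2 is bonded to N3 and C7. A path traced from the saddle point runs down to the complex of the two partners at one end and to the product at the other.

How far a bond has come means the share that it has made of its change in Wiberg bond order between the path's two ends; energies are electronic, at B3LYP-D3(BJ)/def2-SVP, in the gas phase, counted from the complex of the two partners. 11.9 kcal/mol up to the saddle point, -35.9 kcal/mol from end to end of the path. The saddle point in numbers: C9-C6 2.24 Å (bond order 0.29) and S2-C7 2.78 Å (bond order 0.24). There the two forming bonds have come 27% of their way on the mean; in its class, 410 steps computed alike, the median is 27% and eight of ten lie between 22% and 32%: this step lies inside that span. Up to a reaction energy of -33.6 kcal/mol, their median, these steps make up the more downhill half, with saddle points at a median of 26%; the other half at 29%: in this class the bonds have come less far at the saddle points of the more downhill steps; this step is of the more downhill half. Three classes, computed alike and ordered by their median reaction energies, each with that median and, behind it, the median of how far the bonds have come at its saddle points: this step's class, 410 steps: -33.6 kcal/mol, 27%; a transfer of two hydrogens from an amine borane to an imine, 36 steps: -19.1 kcal/mol, 38%; a 1,5-shift of an acyl group between the two oxygens of an enol ester of a 1,3-dicarbonyl compound, 73 steps: +0.3 kcal/mol, 50%. A next step of this step's class has 5 points to allow for around the class's median: eight of ten or more of its steps keep within that; less far the more downhill that next step is. With the geometries unchanged, a better level, ωB97M-V/def2-TZVP, gives this step a reaction energy of -45.6 kcal/mol. At ωB97M-V/def2-TZVP the median reaction energy for this step's class would be about -44 kcal/mol in place of -33.6 kcal/mol.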